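`CO[C:5](=[O:6])[N-:1][N+:7]#[C:4]c1ccc(C#N)cc1`

One bond has to be made, C4-O6, and the drawing has none that breaks outright: `CO[C:5](=[O:6])[N-:1][N+:7]#[C:4]c1ccc(C#N)cc1>>CO[c:5]1[o:6][c:4](-c2ccc(C#N)cc2)[n:7][n:1]1`. The step drawn here, read from left to right, is a ring closure of an N-acyl nitrile imine to a 1,3,4-oxadiazole. The ring closes through the carbonyl oxygen of the alkoxycarbonyl group on nitrogen, not through that group's alkoxy oxygen.

In the reactant, N7 bears the formal positive charge and N1 the formal negative charge. C4 is triple-bonded to N7 and carries an aryl ring with a cyano group on it. C5 is bonded to N1, to the double-bonded O6 and to a methoxy group. A chain links the two atoms of the new bond: O6, C5, N1, N7, C4. O6 and C4 are its two ends.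

The product holds a five-membered ring of two carbons, two nitrogens and one oxygen. In the product, C4 is bonded to O6, N7 and the aryl ring, and C5 to O6, N1 and the methoxy oxygen. Read from the drawings, the triple bond C4-N7 drops to a double bond, C5-O6 drops to a single bond, and N1-C5 gains double-bond character. The nitrogen-nitrogen bond is drawn single on both sides. The methoxy group stays on C5, and the aryl ring stays on C4.

The path can now be followed from the reactant end, with C4 and O6 as the atoms to watch. Barriers are counted from the minimum at the reactant end of the path; unless something else is named they are given in electronic energy, in the gas phase, at B3LYP-D3(BJ)/def2-SVP. The bond orders are of Wiberg's kind, in the IAO basis. The path has a single stage.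

Where does the transition state lie? 32% of the stretch of the path in which the bonds change lies before the transition state. For the forming bond C4-O6, once 32% of the stretch of the path in which the bonds change lies behind, the electronic energy at B3LYP-D3(BJ)/def2-SVP in the gas phase has come to 8.7 kcal/mol above the minimum at the reactant end of the path; C4-O6 measures 2.24 Å (bond order 0.23).

How high is the climb to that transition state? The climb comes out as a barrier of 8.7 kcal/mol at B3LYP-D3(BJ)/def2-SVP in the gas phase, in electronic energy, above the minimum at the reactant end of the path. Beside it stands a barrier of 6.8 kcal/mol at ωB97M-V/def2-TZVP//B3LYP-D3(BJ)/def2-SVP in the gas phase, in electronic energy, above the minimum at the reactant end of the path.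

How far has C4-O6 come at the transition state, by its bond order? Early or late is judged here by the bond order: the forming bond has come 19% of its way at the transition state (early under 40%, late over 60%), which makes it early; the place on the way, in per cent of the stretch, is a second measure.

At which place on the stretch has C4-O6 made its midway change? C4-O6 has made half of its change by 61% of the stretch of the path in which the bonds change.

Then, for C4-O6 again, once 74% of the stretch of the path in which the bonds change lies behind, the electronic energy at B3LYP-D3(BJ)/def2-SVP in the gas phase has come to 2.0 kcal/mol below the minimum at the reactant end of the path; C4-O6 measures 1.75 Å (bond order 0.70). The path goes on beyond the point at 74% of that stretch: the energy there is still 23.5 kcal/mol above the minimum at the product end of the path. The step has a -25.5 kcal/mol reaction energy at B3LYP-D3(BJ)/def2-SVP in the gas phase, in electronic energy, between the minima at the two ends of the path. This step's reaction energy is better taken from ωB97M-V/def2-TZVP, which on the same geometries gives -34.9 kcal/mol.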